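In `CS[C:4]([O:9][CH2:7][C:8](c1ccc([N+](=O)[O-])cc1)=[CH2:2])=[S:5]>>CS[C:4](=[O:9])[S:5][CH2:2][C:8](c1ccc([N+](=O)[O-])cc1)=[CH2:7]`, the thiocarbonyl carbon C4 bears a double bond to S5, a methylthio group and O9. O9 is bonded to the methylene carbon C7, and C7 is joined to C8, the middle carbon of an allyl unit. C8 carries a phenyl ring with a nitro group in the para position, and its double bond runs to C2, a terminal methylene carbon. The reactant is a dithiocarbonate ester with the allyl unit on oxygen. S5 and C2 are the atoms that a new bond joins: in one step as drawn, S5-C2 forms and O9-C7 breaks. The six atoms S5, C4, O9, C7, C8 and C2 make up the ring of the saddle point, which has the boat shape. C4-O9 rises to a double bond and S5-C4 drops to a single bond. C7-C8 rises to a double bond and C8-C2 drops to a single bond. In the product, C4 is a carbonyl carbon, S5 is the sulfur that ties it to the allyl unit through C2, and C7 is the new terminal methylene carbon.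

31 reactions that we have computed ourselves make up a card (the numbers of one class's reactions, counted together) of this reaction's class: each is, as drawn, a [3,3] rearrangement of an O-allylic thiono compound to the S-allylic thiolo compound, drawn as one step; they all start from an O-allylic S-methyl xanthate, N,N-dimethylthionocarbamate, O-methyl thionocarbonate or thionoacetate whose allyl part bears one group, an aromatic ring, on the middle carbon, an O-allyl S-aryl xanthate, or an O-allyl thionoester with an aromatic ring on the thiocarbonyl carbon; for each the path counted is the one that passes through a boat-shaped saddle point. Energies are electronic energies at ωB97M-V/def2-TZVP//B3LYP-D3(BJ)/def2-SVP in the gas phase; a barrier counts from the minimum at the reactant end of the path. 29.6 kcal/mol is the card's median barrier, and 27.4 kcal/mol to 32.3 kcal/mol holds eight of ten of its barriers. How far the median of the others carries as an estimate, the members show: left out in turn and given it, they are missed by 1.4 kcal/mol on the mean; for 61% of them it lies within two kcal/mol. Made without this reaction, the estimate is 29.5 kcal/mol. Calculated, this reaction's barrier is 29.6 kcal/mol. Among the card's barriers this one lies inside the span that holds eight of ten. 0.1 kcal/mol too low: so the estimate came out, a miss smaller than the card's mean error of 1.4 kcal/mol. At the saddle point, the card has S5-C2 between 2.49 Å and 2.61 Å in eight of ten reactions and estimates 2.55 Å; calculated: 2.50 Å; the card has O9-C7 between 1.84 Å and 1.91 Å in eight of ten reactions and estimates 1.89 Å; calculated: 1.88 Å.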